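Which bonds change when this seven-membered ring gives off sulfur dioxide, and how high is the barrier of the step?

Look at the drawn reaction, `C[C:6]1=[CH:9][CH2:10][S:1](=O)(=O)[CH2:7][CH:4]=[C:2]1C>>C/[C:6]([CH:9]=[CH2:10])=[C:2](\C)[CH:4]=[CH2:7].O=[S:1]=O`: sulfur S1 carries two oxygen atoms and stands between two methylene carbons, C7 and C10. As drawn, from left to right, this step is a cheletropic loss of sulfur dioxide from a 2,7-dihydrothiepine 1,1-dioxide to a hexa-1,3,5-triene whose middle double bond is cis along the chain. In the triene that forms, the chain runs cis through the middle double bond, so the two other groups on that bond, both of them methyl groups, stand cis to each other; whether the bond is labelled E or Z depends only on the priority ranks of its groups.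

On one side of the sulfur, C10 is bonded to C9, which bears one hydrogen and is double-bonded to C6, and C6 carries a methyl group. On the other side, C7 is bonded to C4, which also bears one hydrogen and is double-bonded to C2, and C2 carries a methyl group as well. C2 and C6 are joined by a single bond, which closes the ring. Two bonds break, C10-S1 and C7-S1, and S1 leaves with both of its oxygen atoms as `O=S=O`. C10-C9, C4-C7 and C6-C2 each rise to a double bond, while C9-C6 and C2-C4 each drop to a single bond. What remains is the open chain `[CH2:10]=[CH:9]/[C:6](C)=[C:2](/C)[CH:4]=[CH2:7]`, running C10, C9, C6, C2, C4, C7, with a methylene end at C10 and another at C7.

Barriers are told in electronic energy, at B3LYP-D3(BJ)/def2-SVP; the geometries are those optimised in the gas phase, and a solvent model enters by single-point energies on them; every barrier is taken from the reactant at its lowest located minimum. The barrier of this step is 23.0 kcal/mol in the gas phase, 23.7 kcal/mol in a conductor-like polarizable continuum model of toluene: a change of +0.7 kcal/mol. Looking at all 137 counted steps of this class, the shift of the barrier has +0.6 kcal/mol as its median and +0.1 kcal/mol to +0.8 kcal/mol as the span of eight in ten; this step belongs to those counted and lies within that span. Should a further step of the class come up, the class's rule gives that step's barrier in the conductor-like model of toluene as the one in the gas phase plus 0.6 kcal/mol, the margin being 0.5 kcal/mol, the farthest that the span runs from its median; the margin is as wide as the shift scatters in the class and says nothing of a model's accuracy; more than half of the median shift is margin here (0.5 kcal/mol of 0.6 kcal/mol): the direction carries to a further step, the size much less so. Taking this step as the case, 23.0 kcal/mol plus 0.6 kcal/mol is 23.6 kcal/mol, and the calculation in the conductor-like model of toluene has 23.7 kcal/mol, a distance of 0.1 kcal/mol, inside the margin; with nothing added the gap would be 0.7 kcal/mol. This step's gas-phase barrier is better taken from ωB97M-V/def2-TZVP, which on the same geometries gives 40.3 kcal/mol.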